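Which bonds have to be made and broken when these two molecules meet, and how high is the barrier of that step?

Take the reaction as drawn, `C#[CH:7].C[N:8](O)[C:1](=O)O>>C#[C:7][N:8](C)O.O=[CH:1]O`: C1-H7 forms, N8-C7 forms, C7-H7 breaks and N8-C1 breaks. This step is classed by the bonds that change in it: a carbon-hydrogen bond forms, a carbon-nitrogen bond forms, a carbon-hydrogen bond breaks and a carbon-nitrogen bond breaks; the other members are steps that start from two molecules, taken from a public data set and computed anew, that share this pattern. Of a structure only the changing bonds, and which of them have an atom in common, decide on membership; 9 non-hydrogen atoms is the largest member's size.

One molecule is ethyne, two carbons joined by a triple bond, each bearing one hydrogen; C7 is one of those carbons and H7 is its hydrogen. The other molecule is a carbamic acid with two substituents on its nitrogen. Its carbon C1 carries a doubly bonded oxygen, a hydroxyl group and N8, and N8 carries a methyl group and a hydroxyl group besides C1. N8 has no hydrogen of its own, and C1 has none in the drawn acid. At the saddle point C1, H7, C7 and N8 form a ring of four atoms. The new bonds give two products: C7 now bears N8 with its methyl and hydroxyl groups, which makes `C#[C:7][N:8](C)O`, and C1 now bears the former H7, which makes formic acid, `O=CO`.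

The two barriers told here count from the separated molecules; in this class two molecules meet at the saddle point; all at B3LYP-D3(BJ)/def2-SVP, geometries and harmonic frequencies too, as ideal gases at 298.15 K and 1 atm each. A free energy of activation holds more than the electronic barrier: the changes in zero-point energy and thermal enthalpy, and the entropy change times minus the temperature. For this step the calculation gives 77.2 kcal/mol in electronic energy and 85.3 kcal/mol in free energy: its correction is +8.1 kcal/mol. The entropy term alone comes to +10.5 kcal/mol: at the saddle point two molecules move as one unit, and free motion has turned into vibration. Counted over 60 of the class's steps, the correction has a median of +11.3 kcal/mol; the middle four fifths reach from +8.1 kcal/mol to +12.3 kcal/mol; the step told here lies at the lower end of that range. An estimate for a further step of the class: its electronic barrier and 11.3 kcal/mol on top, give or take 3.2 kcal/mol; at least four counted steps in five bear that out. For this step the sum is 88.5 kcal/mol, the computed barrier 85.3 kcal/mol: a gap of 3.2 kcal/mol, inside the margin. On the same geometries the more reliable ωB97M-V/def2-TZVP gives this step an electronic barrier of 89.2 kcal/mol.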